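How far apart do two kinds of calculation put the barrier of this ring closure, and what should I allow for on a next step of its class?

Start with the groups on the open chain as drawn, a methyl group at one end and a hydroxyl group at the other: `C/[CH:8]=[CH:4]/[N:1]=[CH:2]/O>>C[CH:8]1[CH:2](O)[N:1]=[CH:4]1`.

The class of this step gathers steps that start from one molecule, drawn from a public data set and recomputed alike, in each of which, as here, a carbon-carbon bond forms, a carbon-nitrogen single bond becomes a double bond, a carbon-carbon double bond becomes a single bond and a carbon-nitrogen double bond becomes a single bond.

The sorting looks at the changing bonds and at which of them share an atom, at nothing beyond in the molecule; the members hold up to 10 non-hydrogen atoms.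

Now take the reactant along its chain. C8 carries the methyl group and one hydrogen, and it is doubly bonded to C4, which carries one hydrogen. C4 is singly bonded to N1, a nitrogen with no hydrogen on it, and N1 is doubly bonded to C2. C2 carries the hydroxyl group and one hydrogen. The reacting atoms are these four, with C8 and C2 as the two ends of the chain. Between those ends the new bond C2-C8 forms. C4-C8 drops to a single bond, C4-N1 rises to a double bond, and C2-N1 drops to a single bond. What is new in the product is a four-membered ring whose one double bond is C4-N1. C8 and C2 are now neighbouring saturated ring carbons, each still bearing its own group and one hydrogen.

Geometries from B3LYP-D3(BJ)/def2-SVP; on them electronic energies in the gas phase, barriers from the minimum at the reactant end of the path.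

-1.5 kcal/mol: by so much this step's barrier moves from M06-2X/def2-TZVP, 38.6 kcal/mol, to ωB97M-V/def2-TZVP, 37.1 kcal/mol.

Among the 289 steps of its class computed alike the median move is -2.1 kcal/mol; between -2.8 kcal/mol and -1.5 kcal/mol lie eight of ten: this step lies at the upper edge of that span.

Take the barrier at M06-2X/def2-TZVP of a next step computed alike and add the median of its class; the barrier at ωB97M-V/def2-TZVP should lie within 0.7 kcal/mol of that: of the steps counted, eight of ten or more bear that out.

With nothing added this step's barriers at M06-2X/def2-TZVP and at ωB97M-V/def2-TZVP lie 1.5 kcal/mol apart; adding the median gives 36.5 kcal/mol and leaves 0.6 kcal/mol: within the allowance.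

This step is one of the 289 steps counted.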